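Study notes, one step: `O=c1o[cH:1][cH:2][cH:7][cH:5]1.CO/[CH:8]=[CH:4]/[N+](=O)[O-]>>CO[C@@H:8]1[C@@H:1]2OC(=O)[C@@H:5]([CH:7]=[CH:2]2)[C@H:4]1[N+](=O)[O-]`. The forecaster reasoned that the pyrone ring would act as the diene through C1 and C5.

The step drawn here, read from left to right, is a Diels-Alder reaction of a 2-pyrone with an alkene. Partner A is `O=c1[cH:5][cH:7][cH:2][cH:1]o1`, which bears C1, C2, C5 and C7, and partner B is `CO/[CH:8]=[CH:4]/[N+](=O)[O-]`, which bears C4 and C8. The ring of partner A has six atoms, the ring oxygen among them. In that ring, C1 is bonded to the ring oxygen and C5 to the carbonyl carbon. In partner B, C8 carries the methoxy group and C4 carries the nitro group. Two bonds must form, C1-C8 and C5-C4. As drawn, C7-C2 rises to a double bond, while C4-C8, C2-C1 and C5-C7 each drop to a single bond.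

Which new bond should lead? The forecaster reasoned that the methoxy group would push into the alkene and that the nitro group would pull from it. That polarization should leave partial positive charge on C8 and negative character on C4. The forecaster argued that the ring oxygen would push density onto C1, which is probably mistaken, as that donation goes mainly to C2 and C5. The forecaster then mistook C1 for the more nucleophilic end of the diene and C5 for the poorer donor, though in this pyrone the nucleophilic end is C5. The forecaster concluded that C1 and C8 should pair up first. It expected C1-C8 to be the short contact at the transition state. It reasoned that C5-C4 should stay much longer because the nitro group should stabilise the charge developing at C4.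

The barrier came next in that reasoning. The forecaster argued that the barrier would have to pay for disrupting the delocalized lactone ring and for losing the conjugation of the alkene. It reasoned that the polarization should ease the cost of the uneven approach. The forecaster judged these costs against that saving and guessed a figure for the barrier. The forecaster pictured one bond largely made and the other hardly begun, in a substantially exothermic step. It concluded that the transition state should sit in the central region.

Now the calculation, geometry first. The path runs in one stage, and the saddle point carries a single imaginary frequency of 595i cm-1. The optimised transition state has a C1-C8 distance of 2.03 Å at the transition state. The forecast of 2.05 Å for C1-C8 proved 0.02 Å too long, which counts as a hit. On the nitro side the same structure shows a C5-C4 distance of 2.18 Å. The forecast of 2.65 Å for C5-C4 proved 0.47 Å too long. The bicyclic product has a C1-C8 distance of 1.55 Å at the product end of the path and a C5-C4 distance of 1.56 Å.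

Then the vibration that carries the saddle point over: C1-C8 makes up 70% of the stretching of the two forming bonds in the imaginary mode, and C5-C4 makes up 30% of the stretching of the two forming bonds in the imaginary mode.

For everything on electrons from here on, charges are IAO charges and bond orders are Wiberg bond orders in the IAO basis, at B3LYP-D3(BJ)/def2-SVP. The two new bonds stand at a bond order of 0.48 for C1-C8 at the transition state and a bond order of 0.40 for C5-C4. Around the ring the saddle point has a bond order of 1.52 for C7-C2, a bond order of 1.32 for C5-C7 and a bond order of 1.29 for C2-C1. The old alkene link has a bond order of 1.26 for C4-C8. Measured against the whole path, C1-C8 stands at 50% of its change in bond order, and C5-C4 stands at 42% of its change in bond order. The two forming bonds have made 46% of their change in bond order on average. The blind forecast that the transition state would be central holds: the saddle point is central.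

Next, the orbitals of the separate molecules. Partner A has the HOMO of partner A at -6.7 eV at B3LYP-D3(BJ)/def2-SVP and the LUMO of partner A at -1.9 eV at B3LYP-D3(BJ)/def2-SVP. Partner B has the HOMO of partner B at -7.6 eV at B3LYP-D3(BJ)/def2-SVP and the LUMO of partner B at -2.1 eV at B3LYP-D3(BJ)/def2-SVP. Pairing them up, the gap from the HOMO of partner A to the LUMO of partner B at B3LYP-D3(BJ)/def2-SVP, 4.6 eV, is smaller than the gap from the HOMO of partner B to the LUMO of partner A at B3LYP-D3(BJ)/def2-SVP, 5.7 eV. As for electrons crossing between the two at the saddle point, partner A has given up 0.04 e of charge at the transition state, and partner B has taken up 0.04 e of charge at the transition state.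

Energies now. The setting, unless another is named: electronic energy, ωB97M-V/def2-TZVP//B3LYP-D3(BJ)/def2-SVP, the gas phase, with a barrier measured from the separated molecules. Bending each molecule into its saddle-point shape has a price: the electronic distortion energy of partner B at B3LYP-D3(BJ)/def2-SVP in the gas phase, 18.4 kcal/mol, is smaller than that of partner A, 28.7 kcal/mol. The 28.7 kcal/mol of electronic energy to distort partner A, the 18.4 kcal/mol of electronic energy to distort partner B and the electronic interaction energy of -27.9 kcal/mol between them add up to the barrier of 19.2 kcal/mol in electronic energy above the separated molecules at B3LYP-D3(BJ)/def2-SVP in the gas phase. Over the whole step the calculation gives a reaction energy that comes to -24.9 kcal/mol in electronic energy between the separate, relaxed molecules of the two sides at ωB97M-V/def2-TZVP//B3LYP-D3(BJ)/def2-SVP in the gas phase.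

A continuum medium enters next. The barrier, counted from the separated molecules, rises by 2.5 kcal/mol on the way from the gas phase into the SMD (solvation model based on density) continuum model of acetonitrile, at B3LYP-D3(BJ)/def2-SVP, in electronic energy. The barrier, counted from the separated molecules, rises by 1.8 kcal/mol on the way from the gas phase into the SMD (solvation model based on density) continuum model of toluene, at B3LYP-D3(BJ)/def2-SVP, in electronic energy.

Last, the height of the barrier across the methods. On the geometries optimised at B3LYP-D3(BJ)/def2-SVP, the saddle point's and those of the minima on both sides, the barrier in electronic energy above the separated molecules in the gas phase comes to 19.2 kcal/mol at B3LYP-D3(BJ)/def2-SVP, 30.5 kcal/mol at B3LYP/6-31G(d), 21.6 kcal/mol at ωB97X-D/def2-SVP, 27.2 kcal/mol at ωB97X-D/def2-TZVP and 23.4 kcal/mol at ωB97M-V/def2-TZVP. The blind forecast of 24.0 kcal/mol for the barrier in electronic energy above the separated molecules at ωB97M-V/def2-TZVP//B3LYP-D3(BJ)/def2-SVP in the gas phase proved 0.6 kcal/mol too high, which counts as a hit.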